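The first thought on seeing the structures concerns which bonds must change: `C1[C@@H]2c3ccccc3[C@@H]3C[C@H]1C[C@@]([N:8](C)C)(C3)C2.C[CH2:6][Br:1]>>C1[C@@H]2C[C@@]3([N+:8](C)(C)[CH2:6]C)C[C@@H](C2)c2ccccc2[C@@H]1C3.[Br-:1]`. What happens here is a displacement of halide from an alkyl halide by a tertiary amine. N8 bears two methyl groups and a ring carbon that carries no hydrogen, and C6 is the methylene carbon of the bromoethane, bonded to Br1. N8-C6 forms and C6-Br1 breaks, which leaves a positively charged nitrogen and a bromide ion.

The forecaster pictured the lone pair of N8 attacking C6 from the backside and expelling bromide. It reasoned that a neutral pair would become a charge-separated ion pair. Only the attraction within that ion pair should offset the cost of separating charge. Bromide was thought to be a better leaving group than chloride. A trialkylamine should also be a stronger nucleophile than ammonia, and both features should bring the barrier down. The polarizable cage with its fused benzene ring should help a little by stabilizing the positive charge on nitrogen. Opposing effects were expected at both reacting atoms. The forecaster judged that N8 would resemble a hindered tert-alkyl dimethylamine. The methyl group of the ethyl electrophile should add hindrance at C6. Both effects should raise the barrier over the case of trimethylamine and methyl bromide. The forecaster expected C6-Br1 to stretch considerably at the saddle point. It expected N8-C6 to stay long at the saddle point because of the hindrance.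

Structures and energies were produced by a neural network potential named OrbMol v2. Barriers count from the complex of both partners, in gas-phase electronic energy, where nothing else is named. The calculation assigns the step a 30.3 kcal/mol barrier. The blind guess of 27.0 kcal/mol for the barrier lies 3.3 kcal/mol under the calculated value. The path was traced from one starting conformer.

Next come the two changing bonds. GFN2-xTB yielded charges and Wiberg bond orders. The optimised transition state carries a bond order of 0.49 for C6-Br1 in the transition state and a bond order of 0.38 for N8-C6.

For the breaking bond, the reactant has C6-Br1 measuring 1.96 Å at the reactant end of the path. The saddle point has C6-Br1 of length 2.58 Å at the saddle point. The guess of 2.50 Å for C6-Br1 is 0.08 Å shorter than the calculated value.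

For the forming bond, the product has N8-C6 at 1.53 Å at the product end of the path. The saddle point has N8-C6 at 1.99 Å at the saddle. The guess of 2.10 Å for N8-C6 is 0.11 Å longer than the calculated value. The potential was fitted to ωB97M-V/def2-TZVPD.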